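`COC(=O)[C:4]1=[CH:3][C@H:7]2[C@H](NC(C)=O)C[C@@H:1]1[O:8][C:2]2=O`

A methyl ester group sits on C4, and C4 is bonded to C1 and C3. An acetamido group sits on the ring carbon next to C7, and a methylene group links that carbon to C1. The step as drawn is `COC(=O)[C:4]1=[CH:3][C@H:7]2[C@H](NC(C)=O)C[C@@H:1]1[O:8][C:2]2=O>>COC(=O)[C:4]1=[CH:1]C[C@@H](NC(C)=O)[CH:7]=[CH:3]1.O=[C:2]=[O:8]`. As drawn, from left to right, this step is a retro-Diels-Alder loss of carbon dioxide from the bicyclic adduct of a 2-pyrone and an alkene.

What is the molecule on the left? It holds a six-membered carbon ring, spanned by a lactone bridge of two atoms. The ring atoms in sequence are C4, C3, C7, the acetamido-bearing carbon, the methylene carbon and C1, with C3-C4 drawn as the one double bond of the ring. The bridge joins C1 and C7: C1 carries O8, O8 is bonded to the carbonyl carbon C2, and C2 is bonded to C7. C1, C3 and C7 each carry one hydrogen.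

What stands on the right? There are two separate molecules: a cyclohexadiene that bears the ester group, and carbon dioxide, in which C2 stands between O8 and its carbonyl oxygen. In the diene, the atoms C1, C4, C3 and C7 run in that sequence, with the ester group on the inner carbon C4.

Which bonds are gone, and which are new? C7-C2 breaks and C1-O8 breaks. No new bond joins atoms that stand apart on the left. C7-C3 rises to a double bond, C4-C1 rises to a double bond and O8-C2 rises to a double bond, while C3-C4 drops to a single bond.

Reaction energies are differences between the separate, relaxed molecules of the two sides; all energies are electronic energies in the gas phase; the two levels differ in how the energy is computed, not in the structures: the geometries are those of B3LYP-D3(BJ)/def2-SVP. This step's reaction energy reads -2.7 kcal/mol at B3LYP-D3(BJ)/def2-SVP and -1.4 kcal/mol at ωB97M-V/def2-TZVP: the reaction energy shifts by +1.3 kcal/mol. Within the class, over 384 counted steps, shifts run from +0.7 kcal/mol to +2.7 kcal/mol in eight cases of ten, with a median of +1.5 kcal/mol; this step is among those counted and lies inside that span. Given a further step of the class, the reaction energy at ωB97M-V/def2-TZVP is estimated as the one at B3LYP-D3(BJ)/def2-SVP plus 1.5 kcal/mol, give or take 1.2 kcal/mol, as far as that span reaches from the median; what the margin covers is the shift's spread among the counted steps, not the error of either level. On this step: -2.7 kcal/mol plus 1.5 kcal/mol gives -1.2 kcal/mol, against -1.4 kcal/mol at ωB97M-V/def2-TZVP, 0.2 kcal/mol away, inside the margin.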